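Groups around the reacting atoms, as drawn: `c1(NCc2c(OC[CH:5]=[CH2:6])[c:2]cc(C#N)c2)cccc(C#C)c1>>[CH2:6][C@H:5]1COc2c(CNc3cccc(C#C)c3)cc(C#N)c[c:2]12`. C2 is the ring carbon carrying the radical, and the ring carbon next to it bears the ether oxygen of the allyl group. The cyano group stands meta to C2. C5 is the internal alkene carbon of the allyl group, and C6 is its terminal methylene. As drawn, the step is a five-membered ring closure by an aryl radical onto an allyl group. C2-C5 forms, and C5-C6 becomes a single bond. In the product C6 is a methylene radical attached to the new ring.

What to predict from the drawing alone? The forecaster reasoned that an aryl radical should be very reactive because its unpaired electron would sit in an in-plane orbital with strong s character. The forecaster expected the new sigma bond to be much stronger than the pi bond lost, and it expected a strongly exothermic step. The barrier should therefore be small and the transition state early. The forecaster thought the electronic cost would come mainly from closing the ring and from twisting the allyl group until the pi orbital faced the radical orbital. An early transition state should keep the forming C2-C5 bond long.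

Now the geometry. The alkene in the reactant shows a C5-C6 length of 1.32 Å at the path's reactant end. For the two bonds in play, the calculation returns a C2-C5 separation of 2.33 Å at the transition state and C5-C6 measuring 1.34 Å at the saddle. The forecast of 2.32 Å for C2-C5 is 0.01 Å shorter than the calculated value.

How high is the step? For the energies, barriers start from the reactant-side minimum, as gas-phase electronic energy. OrbMol v2 (a neural network potential) provided both energies and geometries. The closure comes out with a 2.1 kcal/mol barrier. The blind guess of 5.5 kcal/mol for the barrier lies 3.4 kcal/mol over the calculated value. The path was traced from a single starting conformer.

Last, the product side. The computed structure shows a C2-C5 length of 1.52 Å at the path's end and C5-C6 measuring 1.48 Å at the product end of the path. For the whole step the calculation yields a reaction energy of -35.3 kcal/mol between the two end minima. The potential imitates ωB97M-V with def2-TZVPD.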